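How high is the barrier when a gold-held alkyne closes onto the amino group on its aryl neighbour? Here is the step: `[Au+:1]<-1(<-[C:4](#[C:3]1C)c1c([NH2:5])c(cc(c1)C(=O)NC1(C(NCC#N)=O)CCCCC1)F)<-[P:2](C1CCCCC1)(C1CCCCC1)C1CCCCC1>>[Au:1]([C:4]1c2c(c(F)cc(C(NC3(CCCCC3)C(NCC#N)=O)=O)c2)[NH2+:5][C:3]=1C)<-[P:2](C1CCCCC1)(C1CCCCC1)C1CCCCC1`. The step is the closure of a five-membered ring by a neighbouring heteroatom on a gold-bound alkyne. As the drawing has it, C3-N5 forms, and Au1-C3 breaks. The ligands of Au1 at the start include tricyclohexylphosphine. The alkyne sits on the gold as well, held side-on through C3 and C4. C3 carries a methyl group, and C4 carries the aryl ring. N5 is an amino group on the ring carbon next to the one holding C4, and fluorine sits on the next ring carbon along. A remote amide chain with a cyclohexane ring and a nitrile hangs off the same aryl ring. After the step gold stays on C4, the phosphine stays on gold, and N5 carries a positive charge. A neural network potential named OrbMol v2 supplied energies and geometries. The system is a singly charged cation, taken without a counterion.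

The forecaster saw the structures, the type of step, the method and a remark on the start, and no number. The forecaster took the phosphine for a strong donor that left the gold a somewhat softer acid, holding the alkyne firmly but unevenly. It pictured Au1 sliding from the side-on hold toward something like a single bond with C4, which left C3 open to attack by N5, and it counted the methyl on C3 as a help in carrying positive charge there. It judged the nucleophile weak: N5 was an aniline nitrogen with its lone pair partly spread into the ring, and the fluorine and amide on that ring pulled away further electron density. The alkyne also had to bend before N5 could reach C3, which it read as a cost. It reasoned that the charge had to move from gold onto a new ammonium nitrogen with nothing around to support it, though it mistakenly counted on the product's aromaticity to pay part of that back; in fact the new ring is not aromatic, as N5 has no lone pair left. It set the remote side chain aside, apart from possible folding in the starting minimum, and settled on a moderate barrier and a fairly late saddle point, with Au1-C3 well stretched.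

OrbMol v2 aims to copy ωB97M-V/def2-TZVPD; a small network taught at that level on like steps corrected the electronic energies. Zero-point energy is left out of the electronic energies. Numbers mean gas-phase electronic energy, measured from the starting minimum. The path climbs to a saddle point 15.9 kcal/mol above the start. The path was followed from a single starting conformer. The end minus the start comes to -0.5 kcal/mol, and the two count as level.

On to the geometry. C3-N5 is 2.30 Å in the transition state and 1.53 Å after the step. Before the step Au1-C3 is 2.30 Å, at the transition state 2.88 Å, after the step 3.15 Å. Au1-C4 moves from 2.28 Å through 2.12 Å in the transition state to 2.07 Å. C4-C3 moves from 1.23 Å before the step to 1.26 Å in the transition structure and to 1.33 Å after the step. The angle Au1-C4-C3 runs from 75° before the step to 115° at the transition state and to 134° after the step. The angle P2-Au1-C4 is 167° at the saddle and 168° after the step.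

Now the verdicts. The guess for the barrier, 16.0 kcal/mol, lay 0.1 kcal/mol too high. On C3-N5 in the transition state the forecaster gave 2.00 Å, which is 0.30 Å too short. The guess for Au1-C3 in the transition structure, 2.80 Å, ended up 0.08 Å too short.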